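`CC(=O)[C:1]1=[CH:4][C@:8]2(c3ccccc3)[CH:9]=[CH:5][C@H:6]1[C:2](=O)[O:7]2`

I start at the bridgeheads. C6 carries one hydrogen and joins C1, C5 and C2. C8 carries the phenyl group and joins C4, C9 and O7. The acetyl group sits on C1, right next to C6. C2 holds a carbonyl oxygen and is tied to O7, so C2 and O7 form a bridge of two atoms between C6 and C8. The other two bridges are C1-C4 and C5-C9, both drawn double.

I write the step down: `CC(=O)[C:1]1=[CH:4][C@:8]2(c3ccccc3)[CH:9]=[CH:5][C@H:6]1[C:2](=O)[O:7]2>>O=[C:2]=[O:7].CC(=O)[c:1]1[cH:6][cH:5][cH:9][c:8](-c2ccccc2)[cH:4]1`. Two bonds break, C6-C2 and C8-O7. The bridge leaves as carbon dioxide. C1, C4, C8, C9, C5 and C6 stay behind in the new ring, with the acetyl group on C1, the phenyl group on C8, and C4 between them. As drawn, from left to right, this step is a retro-Diels-Alder loss of carbon dioxide from the bicyclic adduct of a 2-pyrone and an alkyne.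

Now I list what is open. How high is the saddle point? From which point do I count it? How far does the number move when the method changes and the geometries stay fixed? Where does the step end?

I fix the convention before I quote anything. What follows is electronic energy at ωB97M-V/def2-TZVP on geometries from B3LYP-D3(BJ)/def2-SVP in the gas phase wherever nothing else is named, with each barrier counted from the reactant at its lowest located minimum. The climb to the saddle point comes out as a 17.0 kcal/mol barrier in electronic energy above the reactant at its lowest located minimum at ωB97M-V/def2-TZVP//B3LYP-D3(BJ)/def2-SVP in the gas phase.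

Next comes the zero. So far I have counted from the reactant at its lowest located minimum. The path itself starts from a minimum of its own. Counted from that point, the calculation has a 15.3 kcal/mol barrier in electronic energy above the minimum at the reactant end of the path at ωB97M-V/def2-TZVP//B3LYP-D3(BJ)/def2-SVP in the gas phase.

Now I keep the geometries and change the method. The barrier in electronic energy above the reactant at its lowest located minimum in the gas phase, always with the saddle point and the minima on both sides as optimised at B3LYP-D3(BJ)/def2-SVP, comes to 12.1 kcal/mol at B3LYP-D3(BJ)/def2-SVP, 10.5 kcal/mol at B3LYP-D3(BJ)/def2-TZVP, 18.4 kcal/mol at M06-2X/6-31G(d), 17.8 kcal/mol at M06-2X/def2-TZVP and 17.0 kcal/mol at ωB97M-V/def2-TZVP.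

I set these against the method of the geometries, one at a time. I begin with a change of basis alone. Going from B3LYP-D3(BJ)/def2-SVP to B3LYP-D3(BJ)/def2-TZVP//B3LYP-D3(BJ)/def2-SVP, in electronic energy in the gas phase, lowers the barrier, counted from the reactant at its lowest located minimum, by 1.6 kcal/mol. I move on to a change of method. Going from B3LYP-D3(BJ)/def2-SVP to M06-2X/6-31G(d)//B3LYP-D3(BJ)/def2-SVP, in electronic energy in the gas phase, raises the barrier, counted from the reactant at its lowest located minimum, by 6.3 kcal/mol. I take one more. Going from B3LYP-D3(BJ)/def2-SVP to M06-2X/def2-TZVP//B3LYP-D3(BJ)/def2-SVP, in electronic energy in the gas phase, raises the barrier, counted from the reactant at its lowest located minimum, by 5.7 kcal/mol.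

That leaves the end of the step. I note a reaction energy in electronic energy between the minima at the two ends of the path at B3LYP-D3(BJ)/def2-SVP in the gas phase that comes to -57.1 kcal/mol. I close on a reaction energy in electronic energy between the minima at the two ends of the path at ωB97M-V/def2-TZVP//B3LYP-D3(BJ)/def2-SVP in the gas phase that comes to -50.2 kcal/mol.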